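The reactant `F/[CH:4]=[CH:2]\[CH2:8][O:1][CH:7]=[CH2:5]` is an ether in which O1 links a vinyl group, C7 and C5, to an allyl group, C8, C2 and C4. The only substituent on the reacting atoms is a fluorine on C4, the alkene end of the allyl part. In the step to `F[C@@H:4]([CH2:5][CH:7]=[O:1])[CH:2]=[CH2:8]`, C5-C4 forms and O1-C8 breaks. C7-O1 rises to a double bond, as does C8-C2, while C5-C7 drops to a single bond, as does C2-C4. C4 ends as a saturated carbon that bears the fluorine, and C7 with O1 becomes an aldehyde group. At the transition state the reacting atoms form a ring of six atoms in a chair shape.

From the structures alone, the forecaster reasoned that fluorine is small enough to hinder the new bond hardly at all. It reasoned that the inductive pull of fluorine should deplete C4 and slow the bond-forming part, so that the barrier would lie somewhat above that of the unsubstituted ether. For the reaction energy, the forecaster argued that the exchange of a carbon-oxygen single bond and a carbon-carbon double bond for a carbonyl group and a carbon-carbon single bond should release much energy. It thought that moving fluorine from an alkene carbon to a saturated one would add some further release.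

On conventions: barriers are counted from the reactant at its lowest located minimum; unless something else is named they are given in electronic energy, in the gas phase, at ωB97M-V/def2-TZVP//B3LYP-D3(BJ)/def2-SVP. For this saddle point the calculation gives a barrier of 33.5 kcal/mol in electronic energy above the reactant at its lowest located minimum at ωB97M-V/def2-TZVP//B3LYP-D3(BJ)/def2-SVP in the gas phase. As to the height of the step, the blind forecast of 31.0 kcal/mol for the barrier in electronic energy above the reactant at its lowest located minimum at ωB97M-V/def2-TZVP//B3LYP-D3(BJ)/def2-SVP in the gas phase was 2.5 kcal/mol too low. The two sides of the reaction are separated by a reaction energy in electronic energy between the separate, relaxed molecules of the two sides at ωB97M-V/def2-TZVP//B3LYP-D3(BJ)/def2-SVP in the gas phase that comes to -18.3 kcal/mol. The blind forecast of -21.0 kcal/mol for the reaction energy in electronic energy between the separate, relaxed molecules of the two sides at ωB97M-V/def2-TZVP//B3LYP-D3(BJ)/def2-SVP in the gas phase was 2.7 kcal/mol too low.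

The same saddle point carries other numbers once the level is varied: on the geometries optimised at B3LYP-D3(BJ)/def2-SVP, the saddle point's and those of the minima on both sides, the barrier in electronic energy above the reactant at its lowest located minimum in the gas phase comes to 28.6 kcal/mol at B3LYP-D3(BJ)/def2-SVP, 34.2 kcal/mol at M06-2X/def2-TZVP, 33.6 kcal/mol at ωB97X-D/6-311+G(d,p) and 33.5 kcal/mol at ωB97M-V/def2-TZVP. Against the geometry's own level, in electronic energy in the gas phase, the change from B3LYP-D3(BJ)/def2-SVP to M06-2X/def2-TZVP//B3LYP-D3(BJ)/def2-SVP raises the barrier, counted from the reactant at its lowest located minimum, by 5.7 kcal/mol. Likewise, in electronic energy in the gas phase, the change from B3LYP-D3(BJ)/def2-SVP to ωB97X-D/6-311+G(d,p)//B3LYP-D3(BJ)/def2-SVP raises the barrier, counted from the reactant at its lowest located minimum, by 5.1 kcal/mol.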